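What could the forecaster see? I list it. The drawn structures, the bonds that change, the level and the medium. No number of the calculation. I put myself in the same seat and read the drawing myself.

The reactant is `N#C[N:1]([CH3:7])[CH2:6][O:9]N`. N1 carries a cyano group, the methyl carbon C7 and the methylene carbon C6. C6 is bonded to O9, and O9 bears an amino group. The products are `N[O:9][CH3:7]` and `N#C[N:1]=[CH2:6]`. I compare the pictures. C7-O9 forms. C7-N1 breaks. O9-C6 breaks. C6-N1 rises to a double bond. The four reacting atoms N1, C7, O9 and C6 make a ring of four at the saddle point. One molecule becomes two.

Now the forecaster's reasoning. The forecaster pictured the methyl carbon between nitrogen and oxygen, bonded weakly to both. It reasoned that a methyl group should migrate poorly, since it would have no lone pair and no pi system to bind both partners at once. The forecaster thought of the transfer as a front-side displacement, with poor angles expected in the small ring. The forecaster judged that the cyano group would make N1 a better leaving group and that the amino group would make O9 moderately nucleophilic, but it reasoned that neither would remove the cost of the transfer. From that it guessed its barrier. The bond from methyl to nitrogen was expected to be partially broken and stretched. The bond from oxygen to methylene was expected to be elongated but not severed. The forecaster assumed a roughly balanced outcome and expected bond-making and bond-breaking both to be substantially advanced, so it concluded that the transition state would be central.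

I turn to the geometry of the calculation. The saddle point shows lengths of 2.06 Å for C7-O9 and 2.32 Å for C7-N1 and 1.51 Å for O9-C6 at the transition state. I want bond orders next, and I fix the terms: by bond order is meant the Wiberg bond order in the IAO basis, by charge the IAO charge, at B3LYP-D3(BJ)/def2-SVP on the data set's geometries. The methyl carbon has a C7-N1 bond order of 0.38 at the transition state and a C7-O9 bond order of 0.35. On the two breaking bonds: the bond order of C7-N1 at the transition state, 0.38, is smaller than that of O9-C6, 0.79. On how far each has come: C7-N1 stands at 60% of its change in bond order at the transition state, and O9-C6 stands at 16% of its change in bond order. For the forming bond, C7-O9 stands at 36% of its change in bond order. Over the set, on average the three forming and breaking bonds stand at 37% of their change in bond order.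

Now I need energies. The convention: energies are given in electronic energy at B3LYP-D3/TZVP in the gas phase, unless something else is named, and a barrier is counted from the reactant as the data set optimised it on its own. The energies are the RGD1 data set's own, at B3LYP-D3/TZVP; the set assigned the saddle point to this reaction with a trained classifier and reports no path followed from it at a DFT level; bond orders and charges are ours, at B3LYP-D3(BJ)/def2-SVP on the data set's geometries. The calculation gives a 74.3 kcal/mol barrier in electronic energy at B3LYP-D3/TZVP in the gas phase (above the reactant as the data set optimised it on its own). For the two sides it gives a reaction energy of 26.2 kcal/mol in electronic energy at B3LYP-D3/TZVP in the gas phase (between the molecules of the two sides, each as the data set optimised it on its own). At this level the reaction is more uphill than the roughly balanced outcome that the forecaster assumed. The way back has a reverse barrier of 48.1 kcal/mol in electronic energy at B3LYP-D3/TZVP in the gas phase (above the separate products, each as the data set optimised it on its own).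

I go item by item. On the barrier: the blind forecast of 50.0 kcal/mol for the barrier in electronic energy at B3LYP-D3/TZVP in the gas phase (above the reactant as the data set optimised it on its own) was 24.3 kcal/mol too low. On the methyl-nitrogen length: the blind forecast of 2.15 Å for C7-N1 at the transition state was 0.17 Å too short. On the oxygen-methylene length: the forecast of 1.90 Å for O9-C6 was 0.39 Å too long. On the position of the saddle point: the blind forecast that the transition state would be central does not hold: the transition state is early.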